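`[CH2:9]=[N+:8]=[N-:1].c1ccc([C:3](c2ccccc2)=[S:5])cc1`

Look at what sits on the atoms that react. Which groups do you find there? C3 carries two phenyl rings and is double-bonded to S5; C9 carries two hydrogens and is double-bonded to N8. Here is the reaction as drawn: `[CH2:9]=[N+:8]=[N-:1].c1ccc([C:3](c2ccccc2)=[S:5])cc1>>c1ccc([C:3]2(c3ccccc3)[N:1]=[N:8][CH2:9][S:5]2)cc1`. As drawn, from left to right, this step is a 1,3-dipolar cycloaddition of a diazo compound to a thiocarbonyl group. The other way round in which these two partners could join is not computed here, so this calculation says nothing on which way round is preferred.

Now take the two molecules one at a time. On the left you have diazomethane, a chain of three heavy atoms: C9, N8 and N1. N8 bears a formal positive charge, N1 bears a formal negative charge, and N1 carries no substituent. Its partner is thiobenzophenone, a thiocarbonyl group flanked by the two phenyl rings. What does each partner offer for the new bonds? The diazo compound offers its two ends, C9 and N1, with N8 between them; the thione offers the two atoms of its double bond, C3 and S5.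

Which bonds must change? Two bonds form: C9-S5 joins the methylene end of the diazo compound to sulfur, and N1-C3 joins the terminal nitrogen to the thiocarbonyl carbon. C9-N8 drops to a single bond, and S5-C3 drops to a single bond. What is new in the product? A five-membered ring with no formal charge on any atom, in which C3 bears S5, N1 and the two phenyl rings, and C9 bears S5, N8 and two hydrogens.

In this class two molecules meet at the saddle point; its barriers here are measured from the separated molecules, at B3LYP-D3(BJ)/def2-SVP, on that level's own geometries and harmonic frequencies, each gas ideal at 1 atm, 298.15 K. From electronic to Gibbs free energy a barrier adds three changes: zero-point energy, thermal enthalpy, and entropy times minus the temperature. This step shows 2.9 kcal/mol as electronic barrier and 15.7 kcal/mol in free energy, hence a correction of +12.8 kcal/mol. Taken alone the entropy term amounts to +12.1 kcal/mol; joining two freely moving molecules into one unit at the saddle point trades translation and rotation for vibration. The median of the corrections over 47 counted steps of this class is +14.4 kcal/mol; between +13.3 kcal/mol and +15.0 kcal/mol lie four of five; the step told here lies under that range. Adding 14.4 kcal/mol to the electronic barrier of each of these steps gave the one in free energy to within 1.1 kcal/mol in at least four cases in five: the margin to keep. For this step the sum is 17.3 kcal/mol, the computed barrier 15.7 kcal/mol: a gap of 1.6 kcal/mol, outside the margin.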